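`C=C[C:2]#[N+:4][O-:8].O=C1CC[CH:6]=[C:3]1Br>>C=C[C:2]1=[N:4][O:8][C@:3]2(Br)C(=O)CC[C@H:6]12`

`C=C[C:2]#[N+:4][O-:8].CO[C:3]1=[CH:6]CCC1=O>>C=C[C:2]1=[N:4][O:8][C@@:3]2(OC)C(=O)CC[C@@H:6]12`

The two reactions shown share their class: either one, taken from left to right as drawn, is a 1,3-dipolar cycloaddition of a nitrile oxide to an alkene.

Same in both reactions: the left-hand side is the nitrile oxide with its vinyl group on C2 and formal charges on N4 and O8, plus a five-membered ring ketone whose ring double bond joins C3 and C6, with C3 bonded to the carbonyl carbon. The right-hand side is one molecule, in both cases a bicycle: a new five-membered ring of C2, N4, O8, C3 and C6, fused to the carbocycle along C6-C3. Two bonds are new on the right, C2-C6 and O8-C3, the same two in the bromo member and the methoxy member. C6-C3 drops to a single bond. C2-N4 is triple on the left and double on the right, and the formal charges on N4 and O8 are gone. The one changed group is the substituent on C3: bromine in the bromo member, a methoxy group, bonded through its oxygen, in the methoxy member. It sits directly on an atom whose bonds change, on both sides. On the right, C3 carries it alongside O8, C6 and the carbonyl carbon.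

The structures of reactants and products were optimised once, at B3LYP-D3(BJ)/def2-SVP, and both levels use them; lower means further towards the negative; at 1.0 kcal/mol or less apart, two reaction energies are too close to call; what is compared throughout is the electronic reaction energy in the gas phase; either member's reaction energy is a difference between the separate, relaxed molecules of the two sides: right-hand side less left-hand side. The bromo member's reaction energy at B3LYP-D3(BJ)/def2-SVP amounts to -37.8 kcal/mol, the methoxy member's to -40.7 kcal/mol: a difference of 2.9 kcal/mol, and the methoxy member lies lower. Taken at ωB97M-V/def2-TZVP, the reaction energy is -44.9 kcal/mol in the bromo member's case and -47.7 kcal/mol in the methoxy member's; the difference comes to 2.8 kcal/mol, and the lower value belongs to the methoxy member. On paper, the methoxy member's reaction forwards and the bromo member's backwards add up to an exchange, whose energy is the methoxy member's reaction energy less the bromo member's. On going from B3LYP-D3(BJ)/def2-SVP to ωB97M-V/def2-TZVP the reaction energy of the bromo member shifts by -7.1 kcal/mol, the one of the methoxy member by -7.0 kcal/mol; the difference reads -2.9 kcal/mol at B3LYP-D3(BJ)/def2-SVP and -2.8 kcal/mol at ωB97M-V/def2-TZVP and so changes by 0.1 kcal/mol. For this class the count runs over 865 pairs, which draw on 961 reactions: one reaction energy shifts by 7.1 kcal/mol and a pair's difference by 0.5 kcal/mol (median sizes); in eight pairs out of ten the difference changes by 1.1 kcal/mol at most; ranking is possible at B3LYP-D3(BJ)/def2-SVP for 624 pairs: at ωB97M-V/def2-TZVP the ranking comes out the same in 542, opposite in none, too close to call in 82; that count includes this pair. In the case of one more pair from this class, the difference at B3LYP-D3(BJ)/def2-SVP serves as the estimate at ωB97M-V/def2-TZVP, to within 1.1 kcal/mol eight times out of ten; of the 624 ranked pairs the ranking survives in 542; for a single reaction energy the median shift is 7.1 kcal/mol, two times the difference's 0.5 kcal/mol or more; the counts compare one setting with the other and give no verdict on either level. The rule, applied to this pair, misses by 0.1 kcal/mol, within the 1.1 kcal/mol allowed; and the methoxy member keeps the lower reaction energy from B3LYP-D3(BJ)/def2-SVP to ωB97M-V/def2-TZVP.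

How often such an estimate holds was counted on some computed cases of the class; for further cases it may hold less often.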